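`C[N-:3][N+:7]#[C:4]C(F)(F)F.C[C:6](c1ccoc1)=[O:8]`

The question is which bonds change when the two molecules of this reaction combine, and how far the barrier of the step is corrected.

A methyl group sits on N3 of `C[N-:3][N+:7]#[C:4]C(F)(F)F`, and a trifluoromethyl group sits on C4, at the other end of the chain of N3, N7 and C4. The carbonyl carbon C6 of `C[C:6](c1ccoc1)=[O:8]` bears a methyl group and a furan ring, attached through a ring carbon that has no bond to the ring oxygen; the carbonyl oxygen O8 bears no further group. The reaction as drawn is `C[N-:3][N+:7]#[C:4]C(F)(F)F.C[C:6](c1ccoc1)=[O:8]>>C[N:3]1[N:7]=[C:4](C(F)(F)F)[O:8][C@@:6]1(C)c1ccoc1`. As drawn, from left to right, this step is a 1,3-dipolar cycloaddition of a nitrile imine to a carbonyl group.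

The chain carries two formal charges, minus on N3 and plus on N7, and N7 is joined to C4 by a triple bond. The ketone is neutral, and its C6 and O8 share a double bond. Two bonds form, both between the two molecules: C4-O8 forms, and N3-C6 forms. O8-C6 drops to a single bond. C4-N7, drawn as a triple bond in the reactant, is drawn as a double bond in the product. N3-N7 is drawn as a single bond on both sides. At the saddle point, the reacting atoms N3, N7, C4, O8 and C6 form a ring of five atoms.

The product `C[N:3]1[N:7]=[C:4](C(F)(F)F)[O:8][C@@:6]1(C)c1ccoc1` holds a new five-membered ring and carries no formal charges. In it, C6 bears O8, N3, its methyl group and the furan ring, and is drawn in one configuration, while C4 bears O8, N7 and the trifluoromethyl group.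

Both barriers count from the separated molecules, at B3LYP-D3(BJ)/def2-SVP, with geometries and harmonic frequencies of that level, as ideal gases at 298.15 K and 1 atm each; in this class two molecules meet at the saddle point. From electronic to Gibbs free energy a barrier adds three changes: zero-point energy, thermal enthalpy, and entropy times minus the temperature. This reaction's barrier: 4.9 kcal/mol in electronic energy, 19.4 kcal/mol in free energy; the correction is +14.5 kcal/mol. By itself the entropy term is +14.4 kcal/mol: two molecules that moved freely are one unit at the saddle point, and that motion is now vibration. 39 reactions of the class are counted: their median correction is +13.7 kcal/mol, and four of five run from +12.8 kcal/mol to +14.8 kcal/mol; here it lies inside that range. A margin of 1.1 kcal/mol around the electronic barrier plus 13.7 kcal/mol took in at least four in five of these reactions: keep it for a further reaction. This reaction's own sum, 18.6 kcal/mol, misses the computed 19.4 kcal/mol by 0.8 kcal/mol: inside the margin.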